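Let us begin with what the forecaster had on its desk, and what it lacked. It saw the structures, the bonds that change, the level, the medium and the question asked. It saw no number from the calculation. You start in the same position, so here is the step as drawn: `CC[S@+:5]([CH2:7][CH3:1])[CH-:3]C#N>>[CH2:1]=[CH2:7].CC[S:5][CH2:3]C#N`.

The step drawn here, read from left to right, is an alpha',beta elimination of a free sulfonium ylide over five centres, the ylide carbon taking the beta hydrogen, giving an alkene and a sulfide.

Read the structures with me. S5 carries a positive formal charge and three carbon substituents: an ethyl group, the ethyl arm made of C7 and C1, and C3. C3 carries the negative formal charge and the cyano group. H1 stands on C1, and C7 is the carbon joined to sulfur. What has to change? H1-C3 forms, H1-C1 breaks and C7-S5 breaks, and C1-C7 rises to a double bond in `C=C`, while S5 and C3 stay joined in the sulfide `CCSCC#N`.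

How would somebody reason from the drawing alone? The forecaster reasoned that C3 would act as the internal base and pull H1 off C1. It reasoned that the cyano group would make C3 a rather weak base. The forecaster expected that to push the barrier up. The forecaster judged H1 to be an ordinary alkyl hydrogen, and it thought that abstraction would be the costly part. The forecaster thought the sulfonium sulfur a good leaving group, and it expected the two bond changes to be well coupled. The forecaster judged the height of the barrier from these points.

And the geometry? The forecaster pictured a hydrogen moving between two carbons that it mistakenly took to be of comparable basicity, though the stabilised ylide carbon C3 is far less basic than a carbanion at C1 would be. It expected H1 to sit near the midpoint, with the bond to C1 somewhat stretched and the bond to C3 slightly longer. The forecaster concluded that the transition state would be central.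

Now put the drawing aside and open the calculation. What does the saddle point look like? Take the bond that H1 is leaving, and compare H1-C1 measuring 1.10 Å at the reactant end of the path with H1-C1 measuring 1.27 Å at the transition state. The forecast of 1.38 Å for H1-C1 proved 0.11 Å too long.

On the side of C3, set H1-C3 measuring 1.10 Å at the product end of the path beside H1-C3 measuring 1.56 Å at the transition state. The forecast of 1.40 Å for H1-C3 proved 0.16 Å too short. Placed side by side, H1-C3 at the transition state, 1.56 Å, is longer than H1-C1, 1.27 Å.

What about the sulfur side? Here you have C7-S5 measuring 1.86 Å at the reactant end of the path and C7-S5 measuring 2.46 Å at the transition state. The optimised structure also has an angle H1-C1-C7-S5 of 0° at the transition state.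

A second measure comes next, and bond orders are Wiberg bond orders in the IAO basis and charges are IAO charges, at B3LYP-D3(BJ)/def2-SVP. At the saddle point you find a bond order of 0.33 for H1-C3 at the transition state, a bond order of 0.59 for H1-C1 and a bond order of 0.38 for C7-S5. Beside them stands a bond order of 1.36 for C1-C7. The bond order of H1-C1 at the transition state, 0.59, is larger than that of C7-S5, 0.38.

How far has each bond come? H1-C3 has made 36% of its change in bond order at the transition state, and H1-C1 has made 38% of its change in bond order. Then C7-S5 has made 56% of its change in bond order. At the transition state, H1-C1 and H1-C3 are about equally far along. Looking at the sulfur side, C7-S5 is further along than H1-C3 at the transition state, and C7-S5 is further along than H1-C1 at the transition state. The three forming and breaking bonds have made 43% of their change in bond order on average at the transition state, with a synchronicity of 0.85 at the transition state.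

So what is the look of the saddle point as a whole? The blind forecast that the transition state would be central holds: the saddle point is central. The path has a single stage. Along the path H1-C1 and H1-C3 change together.

Where is the charge at this point? On S5, set a charge of 0.73 e on S5 at the reactant end of the path beside a charge of 0.37 e on S5 at the transition state. On C3, do the same with a charge of -0.64 e on C3 at the reactant end of the path and a charge of -0.46 e on C3 at the transition state.

That leaves the energies. Unless something else is named, barriers are counted from the minimum at the reactant end of the path and given in electronic energy, in the gas phase, at ωB97M-V/def2-TZVP//B3LYP-D3(BJ)/def2-SVP. For the step as a whole, you have a -11.2 kcal/mol reaction energy in electronic energy between the minima at the two ends of the path at ωB97M-V/def2-TZVP//B3LYP-D3(BJ)/def2-SVP in the gas phase.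

And how high is the climb? The calculation gives a 27.9 kcal/mol barrier in electronic energy above the minimum at the reactant end of the path at ωB97M-V/def2-TZVP//B3LYP-D3(BJ)/def2-SVP in the gas phase. The blind forecast of 28.0 kcal/mol for the barrier in electronic energy above the minimum at the reactant end of the path at ωB97M-V/def2-TZVP//B3LYP-D3(BJ)/def2-SVP in the gas phase proved 0.1 kcal/mol too high, which counts as a hit.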